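What can be read off the drawing before any number is asked for? The reactant is `C=CO[C@H](C=C)C(C)(C)C`, with labels `CC(C)(C)[C@H:5]([O:1][CH:6]=[CH2:3])[CH:8]=[CH2:7]`. C5 carries a tert-butyl group, a hydrogen, the ether oxygen O1 and the vinyl group that begins at C8 and ends at the methylene carbon C7. On the other side of O1 sits a second vinyl group, C6 with its methylene end C3. The product is `CC(C)(C)/[CH:5]=[CH:8]/[CH2:7][CH2:3][CH:6]=[O:1]`, an aldehyde with an alkene between C5 and C8.

Which bonds must change to get from one to the other? C3-C7 forms and O1-C5 breaks. C6-O1 rises to a double bond and C5-C8 rises to a double bond. C3-C6 drops to a single bond and C8-C7 drops to a single bond. At the transition state the reacting atoms form a ring of six atoms, in the chair shape.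

What would one guess from the structures alone? The forecaster reasoned that the six atoms would pass over a single saddle, with a smooth climb and descent and no hidden intermediate. It thought that the carbon-oxygen bond would loosen ahead of carbon-carbon bond formation, since oxygen could accept developing charge on its way to the carbonyl group. The forecaster argued that the tert-butyl group on C5 would stabilise positive character there. The saddle point was expected to be central, because the forecaster judged the driving force to be moderate. For the barrier it reasoned that the tert-butyl group should bring the value down somewhat, and that the method should give values toward the low end.

Before any of this can be tested, two conventions have to be known. For the energies, what follows is electronic energy at B3LYP-D3(BJ)/def2-SVP in the gas phase wherever nothing else is named, with each barrier counted from the minimum at the reactant end of the path. For the bonds, bond orders are Wiberg bond orders in the IAO basis.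

Where do the two changing sigma bonds stand on the climb? In the calculation, 24% into the stretch of the path in which the bonds change, the electronic energy at B3LYP-D3(BJ)/def2-SVP in the gas phase stands at 20.4 kcal/mol above the minimum at the reactant end of the path; C3-C7 is 2.59 Å long (bond order 0.12), O1-C5 is 1.73 Å long (0.66). The next thing to know is where the top of the path lies, and the transition state lies at 42% of the stretch of the path in which the bonds change. Regarding its position, the blind forecast that the transition state would be central holds: judged by how far the bond changes have come, the transition state is central.

How high is that top? The path has a barrier in electronic energy above the minimum at the reactant end of the path at B3LYP-D3(BJ)/def2-SVP in the gas phase that comes to 24.6 kcal/mol. A second functional on the same geometry yields a barrier in electronic energy above the minimum at the reactant end of the path at ωB97M-V/def2-TZVP//B3LYP-D3(BJ)/def2-SVP in the gas phase that comes to 30.6 kcal/mol. Set against the path's own value, the blind forecast of 26.0 kcal/mol for the barrier in electronic energy above the minimum at the reactant end of the path at B3LYP-D3(BJ)/def2-SVP in the gas phase came out 1.4 kcal/mol too high, which counts as a hit.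

Do the two bonds change at the same place on the path? For the breaking bond, O1-C5 is half changed at 38% of the stretch of the path in which the bonds change. For the forming bond, C3-C7 is half changed at 58% of that stretch. On the matter of sequence, the blind forecast that O1-C5 would change before C3-C7 along the path has the numbers leaning in its favour: they put O1-C5 ahead, though not by enough on every measure for a firm call.

Is there any second act on the way to the aldehyde? The forecast that the path would run in one stage holds: the path runs in one stage.

What remains to be checked is the product end, where the new carbon-carbon bond and the old carbon-oxygen contact can be inspected: 100% into the stretch of the path in which the bonds change, the electronic energy at B3LYP-D3(BJ)/def2-SVP in the gas phase stands at 4.2 kcal/mol below the minimum at the reactant end of the path; C3-C7 is 1.61 Å long (bond order 0.93), O1-C5 is 2.42 Å long (0.04).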